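What could the forecaster see, and what could it not? The forecaster could see the structures, the bonds that change and the setting of the calculation, but it could see no computed number. The reaction as drawn is `Clc1ccc([N:4]=[N+:8]=[N-:7])cc1.C[C:3](C)=[CH:2]CC#N>>C[C:3]1(C)[N:7]=[N:8][N:4](c2ccc(Cl)cc2)[C@H:2]1CC#N`. As drawn, from left to right, this step is a 1,3-dipolar cycloaddition of an azide to an alkene. Partner A is `[N-:7]=[N+:8]=[N:4]c1ccc(Cl)cc1`, which bears N4, N7 and N8, and partner B is `C[C:3](C)=[CH:2]CC#N`, which bears C2 and C3.

What can be read from the drawing alone? C3 carries two methyl groups, C2 carries a cyanomethyl group, and N4 carries the para-chlorophenyl group. Two bonds form, N4-C2 and N7-C3, so a ring of five atoms closes: N4, N8, N7, C3 and C2. In the same step C2-C3 drops to a single bond, and N4-N8 drops to a single bond.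

What would a barrier have to be built from? The forecaster reasoned that the alkyl groups would make the alkene mildly electron-rich. It reasoned that neither partner would have strong electronic activation. It argued that the two methyl groups on C3 would raise the cost of bringing the azide in. The forecaster guessed one figure for the barrier from these points.

Which distance should be the shorter at the saddle point? The forecaster reasoned that the bond to C3 would carry the penalty of the two methyl groups. It thought that charge should build up at C3. It expected that N4-C2 would be the shorter distance and that N7-C3 would be the longer.

Where on the path should the saddle point lie? The forecaster judged that both bonds would still exceed their final lengths and that the azide would be only modestly bent. It concluded that the transition state would be central.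

Each of these claims needs its number, and the energy comes up for examination now. The setting, unless another is named: electronic energy, ωB97M-V/def2-TZVP//B3LYP-D3(BJ)/def2-SVP, the gas phase, with a barrier measured from the separated molecules. What does each molecule pay to reach the saddle-point geometry? The calculation assigns an electronic distortion energy of partner A of 23.8 kcal/mol at B3LYP-D3(BJ)/def2-SVP in the gas phase. Partner B comes in with an electronic distortion energy of partner B of 10.4 kcal/mol at B3LYP-D3(BJ)/def2-SVP in the gas phase. Against these costs stands an electronic interaction energy of -21.0 kcal/mol between the two distorted partners at the transition state at B3LYP-D3(BJ)/def2-SVP in the gas phase. A first value for the climb is a 13.1 kcal/mol barrier above the separated molecules, in electronic energy at B3LYP-D3(BJ)/def2-SVP in the gas phase. The value that settles the question is a 19.9 kcal/mol barrier above the separated molecules, in electronic energy at ωB97M-V/def2-TZVP//B3LYP-D3(BJ)/def2-SVP in the gas phase. The blind forecast of 23.0 kcal/mol for the barrier in electronic energy above the separated molecules at ωB97M-V/def2-TZVP//B3LYP-D3(BJ)/def2-SVP in the gas phase turned out 3.1 kcal/mol too high. And what lies at the far end of the path? The computed answer is a reaction energy of -32.5 kcal/mol between the separate, relaxed molecules of the two sides, in electronic energy at ωB97M-V/def2-TZVP//B3LYP-D3(BJ)/def2-SVP in the gas phase.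

Next comes the geometry, one forming bond at a time. The optimised structure has N4-C2 measuring 2.18 Å at the transition state. The forecast of 2.15 Å for N4-C2 turned out 0.03 Å too short, which counts as a hit. What of the other forming bond? The same geometry contains N7-C3 measuring 2.10 Å. The forecast of 2.35 Å for N7-C3 turned out 0.25 Å too long. The forecast that N4-C2 would be the shorter distance does not hold: N7-C3 is the shorter.

Lengths alone need a yardstick, and the ring of the product supplies one, with N4-C2 measuring 1.46 Å at the product end of the path and N7-C3 measuring 1.49 Å. How far have the electrons moved, though? Bond orders are Wiberg bond orders in the IAO basis and charges are IAO charges, at B3LYP-D3(BJ)/def2-SVP. The saddle point carries N4-C2 with a bond order of 0.31 at the transition state and N7-C3 with a bond order of 0.37. Among the bonds present in the reactants, the calculation has N4-N8 with a bond order of 1.37, C2-C3 with a bond order of 1.47 and N7-N8 with a bond order of 2.08. Put on a scale from start to finish, N4-C2 has made 32% of its change in bond order, and N7-C3 has made 39% of its change in bond order. On average the two forming bonds stand at 35% of their change in bond order. The blind forecast that the transition state would be central does not hold: the transition state is early.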